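The forecaster had the drawn structures, the list of bonds that change, and the chair shape of the path in question. It had no geometry, no energy and no bond order from any calculation.

What do the structures say by themselves? The reactant is `CC/[CH:2]=[CH:7]\[O:6][CH2:1][CH:5]=[CH2:4]` and the product is `CC[C@@H:2]([CH2:4][CH:5]=[CH2:1])[CH:7]=[O:6]`. C2-C4 forms and O6-C1 breaks. The reacting atoms C2, C7, O6, C1, C5 and C4 make a ring of six atoms at the transition state. C2-C7 and C4-C5 drop to single bonds, C1-C5 and C7-O6 rise to double bonds, and so the ether carbon C7 ends as the carbon of an aldehyde. C2 carries an ethyl group and becomes a stereocentre in the product.

How did the forecast reach its two lengths? The forecaster reasoned that the carbon-oxygen bond is the weaker of the two and that its cleavage would run ahead. It therefore expected the breaking bond to be moderately stretched at the saddle point, while the forming carbon-carbon bond should still be long.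

How did it place the transition state? The forecaster argued that the new carbonyl group would make the reaction strongly exothermic, and that this should push the saddle point toward the reactant side. With one bond expected to be incomplete and the other only moderately stretched, the forecaster judged the transition state early.

How did it come to a barrier? The forecaster assumed that an aliphatic ether of this kind without activating groups would need a typical climb for such a rearrangement. It thought that the ethyl group on C2 might help slightly as a donor, and it expected the placing of that group in the chair to add a small penalty.

Now the geometry. The optimised saddle point shows a single imaginary frequency of 423i cm-1, and the new bond appears there with C2-C4 at 2.39 Å at the transition state. The forecast of 2.25 Å for C2-C4 came out 0.14 Å too short, which counts as a hit.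

The ether bond starts with O6-C1 at 1.42 Å at the reactant end of the path, and the saddle point has O6-C1 at 1.93 Å at the transition state. On this second distance, the forecast of 1.92 Å for O6-C1 came out 0.01 Å too short, which counts as a hit.

How far have the two bonds come? For what comes next, the charges are IAO charges and the bond orders are of Wiberg's kind, in the IAO basis, at B3LYP-D3(BJ)/def2-SVP. In the calculation, O6-C1 has made 54% of its change in bond order at the transition state, and C2-C4 has made 30% of its change in bond order. As a mean, the two forming and breaking bonds have made 42% of their change in bond order on average. Regarding the position on the path, the blind forecast that the transition state would be early does not hold: this is a central transition state.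

What remains is the height of the climb. As a convention, energies are given in electronic energy at PBE0-D3(BJ)/def2-SVP//B3LYP-D3(BJ)/def2-SVP in the gas phase, unless something else is named, and a barrier is counted from the reactant at its lowest located minimum. The rearrangement comes with a -19.2 kcal/mol reaction energy in electronic energy between the separate, relaxed molecules of the two sides at PBE0-D3(BJ)/def2-SVP//B3LYP-D3(BJ)/def2-SVP in the gas phase. The chair saddle point stands for a barrier of 28.8 kcal/mol in electronic energy above the reactant at its lowest located minimum at PBE0-D3(BJ)/def2-SVP//B3LYP-D3(BJ)/def2-SVP in the gas phase. The blind forecast of 28.0 kcal/mol for the barrier in electronic energy above the reactant at its lowest located minimum at PBE0-D3(BJ)/def2-SVP//B3LYP-D3(BJ)/def2-SVP in the gas phase came out 0.8 kcal/mol too low, which counts as a hit.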